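`CO/[C:3]([C:7](=[OH+])[CH:4]=[CH2:8])=[CH:5]\F`

Question: which bonds change in this step, and what barrier does the calculation give for it? Read off the drawing, the protonated carbonyl carbon C7 carries two alkenyl arms, one ending at C5 and one ending at C8: `CO/[C:3]([C:7](=[OH+])[CH:4]=[CH2:8])=[CH:5]\F>>CO[C:3]1=[C:7](O)[CH+:4][CH2:8][C@H:5]1F`. As drawn, from left to right, this step is a Nazarov cyclisation.

The reactant, `[CH2:8]=[CH:4][C:7](=[OH+])/[C:3](=[CH:5]/F)OC`, is a cation whose single positive formal charge stands on the carbonyl oxygen, which bears one hydrogen. C7 is joined by single bonds to C3 and C4. C3 carries a methoxy group and is double-bonded to C5. C5 carries one fluorine and one hydrogen. C4 carries one hydrogen and is double-bonded to C8, a methylene end. The outer carbons of the two arms are C5 and C8, and a bond between them closes a ring through C3, C7 and C4. The methoxy group stands next to one reacting end, the fluorine stands on that end itself, and the other end bears two hydrogens.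

C8-C5 forms, the one new bond of the step, and no bond breaks. C3-C5 drops to a single bond, and C8-C4 drops to a single bond. The product, `CO[C:3]1=[C:7](O)[CH+:4][CH2:8][C@H:5]1F`, is a five-membered carbocycle of C3, C7, C4, C8 and C5. In it C3 and C7 share a double bond, C3 with the methoxy group and C7 with a hydroxyl group; the positive formal charge stands on C4, which bears one hydrogen; C8 is a ring methylene; C5 is a drawn stereocentre with fluorine and hydrogen.

Counted from the reactant at its lowest located minimum: electronic energies, gas phase, geometries from B3LYP-D3(BJ)/def2-SVP throughout. At B3LYP-D3(BJ)/def2-SVP this step's barrier is 18.0 kcal/mol, at B3LYP-D3(BJ)/def2-TZVP 16.4 kcal/mol: a move by -1.6 kcal/mol. Over 73 steps of the class, computed alike, that change has a median of -0.4 kcal/mol; its middle eight tenths run from -1.4 kcal/mol to +0.2 kcal/mol: this step lies under the lower end of that span. Between B3LYP-D3(BJ)/def2-SVP and B3LYP-D3(BJ)/def2-TZVP the class's median move is small, -0.4 kcal/mol: on a next step of this class computed alike it is the allowance that counts: 1.0 kcal/mol around the barrier at B3LYP-D3(BJ)/def2-SVP with the median added, as in eight of ten or more of these steps. For this step the sum is 17.6 kcal/mol and the barrier at B3LYP-D3(BJ)/def2-TZVP 16.4 kcal/mol: 1.2 kcal/mol apart, outside the allowance; taken as it is, the barrier at B3LYP-D3(BJ)/def2-SVP misses that at B3LYP-D3(BJ)/def2-TZVP by 1.6 kcal/mol; this step is one of the 73 steps counted.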